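The carbon that bears the protonated oxygen carries two alkenyl arms, and a furan ring sits at the outer end of one of them: `[OH+]=C([CH:2]=[CH2:3])/[CH:8]=[CH:9]/c1ccoc1>>OC1=[CH:8][C@H:9](c2ccoc2)[CH2:3][CH+:2]1`. One arm is a plain vinyl group, with C2 bonded to the oxygen-bearing carbon and C3 as its methylene end. The other arm runs from C8, bonded to the same carbon, to C9, which holds one hydrogen and the furan ring. That ring is attached through a carbon that has no bond to the ring oxygen, and none of its atoms is labelled. The formal positive charge of the reactant stands on the oxygen, which also carries a hydrogen. C3 and C9 are the two ends of a chain that runs through C2, the oxygen-bearing carbon and C8, so a bond between them closes a ring. The product as drawn holds a five-membered carbon ring with the furan ring as its substituent. The furan ring is drawn alike on both sides of the arrow. In the product the oxygen is a neutral hydroxyl group, and its carbon is single-bonded to that oxygen and double-bonded to C8. The formal positive charge stands on C2, next to the hydroxyl-bearing carbon. C3 has become a ring methylene group, and C9 a stereocentre with one configuration drawn. Every hydrogen stays on its atom. Reactant and product are isomers with the same net charge: the change as drawn consists of one new carbon-carbon bond and a redistribution of the double bonds and of the formal charge.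

Each number in a solvent rests on single points at the gas-phase geometries, in electronic energy at B3LYP-D3(BJ)/def2-SVP, and is set against the gas phase; the barrier is counted from the minimum at the reactant end of the path; up to 0.5 kcal/mol counts as about the same. For this ring closure the calculation finds a barrier of 25.6 kcal/mol in the gas phase. In acetonitrile the conductor-like model lowers the barrier by 2.4 kcal/mol and SMD lowers it by 3.5 kcal/mol. In toluene the conductor-like model lowers the barrier by 1.3 kcal/mol and SMD lowers it by 2.1 kcal/mol. Of the two solvents in the conductor-like model, acetonitrile gives the lower barrier, by 1.1 kcal/mol. By charge is meant the IAO charge. The labelled atoms are C2 and C3 of the vinyl group and C8 and C9 of the arm bearing the furan ring; at them C3-C9 forms, C3-C2 drops to a single bond and C8-C9 drops to a single bond. At the transition state the labelled atoms bear 0.15 e less charge, signs aside, than at the reactant end of the path. In every 100 steps computed alike whose labelled atoms bear over 0.10 e less charge, signs aside, at the transition state, acetonitrile in the conductor-like model lowers the barrier in 31, raises it in 34 and leaves it about the same in 35: this step belongs to the 31 with the lower barrier; in SMD acetonitrile lowers this step's barrier.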